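How far does the barrier of this step differ from one level of theory to another?

Let us start with the ring of six reacting atoms at the saddle point, where the bonds change. Their labels stand in the reaction as drawn: `O=C[C:7]([CH:6]=[CH2:3])=[CH2:8].FC(F)[CH:4]=[O:1]>>O=C[C:7]1=[CH:6][CH2:3][O:1][C@H:4](C(F)F)[CH2:8]1`. In the diene `[CH2:3]=[CH:6][C:7](=[CH2:8])C=O`, four carbons take part: C3 and C8 are the two methylene ends, C6 and C7 are the inner carbons, and C7 carries the aldehyde group. In the partner `[O:1]=[CH:4]C(F)F`, the carbonyl group with C4 and O1 takes part, and C4 carries the difluoromethyl group.

Now read the drawing from those atoms. C8-C4 forms, and C3-O1 forms. C4-O1 drops to a single bond. In the diene part, C8-C7 and C6-C3 each drop to a single bond, and C7-C6 rises to a double bond. The drawn product `O=C[C:7]1=[CH:6][CH2:3][O:1][C@H:4](C(F)F)[CH2:8]1` has a six-membered ring that holds one oxygen, and the aldehyde group stays on C7. As drawn, from left to right, this step is a hetero-Diels-Alder reaction of a diene with a heterodienophile.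

The exo saddle point of this step and the minima on both sides were optimised at B3LYP-D3(BJ)/def2-SVP. Single points at M06-2X/6-311+G(d,p) and PBE0-D3(BJ)/def2-SVP then use those geometries unchanged. Three questions are open. How high does the saddle point stand above the separated molecules at the level of the optimisation? What do the two single-point levels give for it? And what does each of the three give for the reaction energy?

Take the barrier now. Energies are given in electronic energy at B3LYP-D3(BJ)/def2-SVP in the gas phase and a barrier is counted from the separated molecules, unless something else is named. For the saddle point as optimised, the calculation gives a barrier that comes to 12.6 kcal/mol above the separated molecules, in electronic energy at B3LYP-D3(BJ)/def2-SVP in the gas phase. The first single point yields a barrier that comes to 17.3 kcal/mol above the separated molecules, in electronic energy at M06-2X/6-311+G(d,p)//B3LYP-D3(BJ)/def2-SVP in the gas phase. The second single point yields a barrier that comes to 10.9 kcal/mol above the separated molecules, in electronic energy at PBE0-D3(BJ)/def2-SVP//B3LYP-D3(BJ)/def2-SVP in the gas phase.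

Next come the two ends of the path. The optimised minima have a -37.8 kcal/mol reaction energy between the separate, relaxed molecules of the two sides, in electronic energy at B3LYP-D3(BJ)/def2-SVP in the gas phase. The first single-point level assigns the step a -39.4 kcal/mol reaction energy between the separate, relaxed molecules of the two sides, in electronic energy at M06-2X/6-311+G(d,p)//B3LYP-D3(BJ)/def2-SVP in the gas phase. The second single-point level assigns it a -47.0 kcal/mol reaction energy between the separate, relaxed molecules of the two sides, in electronic energy at PBE0-D3(BJ)/def2-SVP//B3LYP-D3(BJ)/def2-SVP in the gas phase.

Back to your question, then, with each barrier set against the level of the optimisation. From B3LYP-D3(BJ)/def2-SVP to M06-2X/6-311+G(d,p)//B3LYP-D3(BJ)/def2-SVP the barrier, counted from the separated molecules, rises by 4.7 kcal/mol; both barriers are in electronic energy in the gas phase. For the second single-point level, from B3LYP-D3(BJ)/def2-SVP to PBE0-D3(BJ)/def2-SVP//B3LYP-D3(BJ)/def2-SVP the barrier, counted from the separated molecules, falls by 1.7 kcal/mol; both barriers are in electronic energy in the gas phase.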